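What could a forecaster see of this step, and what lay hidden from it? It had the drawn structures and the bonds that change, and it had no energy, length or charge from the calculation. The step as drawn is `COC(=O)CC[CH:8]=[O+:5][BH-:1](C)C>>COC(=O)CC[CH2:8][O:5][B:1](C)C`. The step drawn here, read from left to right, is a hydride shift from boron to carbon in the Lewis adduct of a borane and a carbonyl compound.

What can be read from the drawing? On the left, O5 carries a formal positive charge and is double-bonded to C8. O5 is also bonded to B1, which carries a formal negative charge, two methyl groups and H1. C8 bears a chain of two methylene groups that ends in an ester group. On the right, the former H1 stands on C8, and O5 and B1 carry no formal charge. H1-C8 forms, B1-H1 breaks and C8-O5 drops to a single bond.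

The forecaster reasoned that coordination of O5 to B1 would make C8 strongly electrophilic and H1 hydridic. It thought the two methyl groups would make the hydride more nucleophilic. The forecaster judged that the step should be strongly exothermic because a charge-separated reactant would give a neutral product with a strong boron-oxygen bond. It expected an early transition state from that exothermicity. The forecaster guessed one length for H1-C8 and one for B1-H1 at that point. It expected the shift to be facile and guessed a single figure for the barrier.

Each of these claims now needs a test, and the plainest question comes at the start: is there one stage to examine, or several? The path runs in one stage. Heights need agreed terms, and for everything below, the level is ωB97M-V/def2-TZVP//B3LYP-D3(BJ)/def2-SVP in the gas phase and the energies are given in electronic energy, unless something else is named; a barrier is counted from the reactant at its lowest located minimum. What separates the two ends of the step? Between them lies a -44.4 kcal/mol reaction energy in electronic energy between the separate, relaxed molecules of the two sides at ωB97M-V/def2-TZVP//B3LYP-D3(BJ)/def2-SVP in the gas phase. That leaves the height of the climb. The calculation arrives at a barrier of 12.4 kcal/mol in electronic energy above the reactant at its lowest located minimum at ωB97M-V/def2-TZVP//B3LYP-D3(BJ)/def2-SVP in the gas phase. The blind forecast of 9.0 kcal/mol for the barrier in electronic energy above the reactant at its lowest located minimum at ωB97M-V/def2-TZVP//B3LYP-D3(BJ)/def2-SVP in the gas phase was 3.4 kcal/mol too low.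

What kind of motion crosses this summit? The saddle point has a single imaginary frequency of 358i cm-1. H1-C8 makes up 98% of the stretching of the two forming and breaking bonds in the imaginary mode, while B1-H1 makes up 2% of the stretching of the two forming and breaking bonds in the imaginary mode.

Where does the migrating hydrogen stand at the summit? The optimised structure has an H1-C8 distance of 1.93 Å at the transition state. The forecast of 1.48 Å for H1-C8 was 0.45 Å too short. And what of its bond to boron? The path starts from a B1-H1 distance of 1.23 Å at the reactant end of the path and reaches a B1-H1 distance of 1.26 Å at the transition state. The forecast of 1.36 Å for B1-H1 was 0.10 Å too long, which counts as a hit.

Distances alone cannot say how much bonding has changed, and charges and bond orders have to be asked as well. The charges are IAO charges and the bond orders are of Wiberg's kind, in the IAO basis, at B3LYP-D3(BJ)/def2-SVP. What happens on the three atoms of the shift? Boron appears as B1 with a charge of 0.07 e at the reactant end of the path and B1 with a charge of 0.15 e at the transition state. The migrating hydrogen appears as H1 with a charge of -0.08 e at the reactant end of the path and H1 with a charge of -0.03 e at the transition state. The receiving carbon appears as C8 with a charge of 0.30 e at the reactant end of the path and C8 with a charge of 0.32 e at the transition state.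

What do the bonds themselves show at the summit? The two bonds of the transfer have a bond order of 0.10 for H1-C8 and a bond order of 0.79 for B1-H1. Around oxygen the calculation has a bond order of 1.49 for C8-O5 and a bond order of 0.46 for B1-O5. How far has each bond of the transfer come? H1-C8 has covered 11% of the way to its product bond order, and B1-H1 has covered 16% of the way to its product bond order. On average the two forming and breaking bonds stand at 13% of their change in bond order, and the structure has a synchronicity of 0.80 at the transition state. On the position of the saddle point along the path, the blind forecast that the transition state would be early holds: the transition state is early.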